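The forecaster's first thought on seeing `C[C:7](=[O:9])[CH:2]=[C:4]=[O:3].C[C:1](c1cc(F)cc(F)c1)=[O:6]>>C[C:7]1=[CH:2][C:4](=[O:3])[O:6][C@@:1](C)(c2cc(F)cc(F)c2)[O:9]1` was that the two ends of this step would behave very differently. The step drawn here, read from left to right, is a [4+2] cycloaddition of an alpha-oxoketene with a carbonyl compound to a 1,3-dioxin-4-one. Partner A is `C[C:7](=[O:9])[CH:2]=[C:4]=[O:3]`, which bears C2, O3, C4, C7 and O9, and partner B is `C[C:1](=[O:6])c1cc(F)cc(F)c1`, which bears C1 and O6.

Look at what the drawing demands of you. O9 bonds to C1, and O6 bonds to C4. C1 carries a methyl group and a difluorophenyl ring, and C4 is the central carbon of the ketene. Two bonds form, and the product holds a six-membered ring with two oxygens in it. In the same step C1-O6, C2-C4 and O9-C7 drop to a single bond, and C7-C2 rises to a double bond.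

What would you make of those two ends with only the drawing in hand? The forecaster reasoned that C4 would be a hard and highly electrophilic site. It expected O6 to be a good lone-pair donor. C4-O6 should therefore approach a real bond length at the transition state. And the other end? The forecaster judged that O9 would be only a modest nucleophile. C1 was thought to be unhelpful for early bond formation beside its methyl group and its ring, so O9-C1 should still be long at that point. The forecaster argued that the fluorines would weaken O6 as a donor and raise the barrier slightly. One bond would be nearly made and the other far from made, so the forecaster pictured a central transition state.

Now turn to the calculation, and take the height of the climb. Energies are given in electronic energy at ωB97M-V/def2-TZVP//B3LYP-D3(BJ)/def2-SVP in the gas phase, unless something else is named, and a barrier is counted from the separated molecules. Start with a barrier of 3.3 kcal/mol in electronic energy above the separated molecules at M06-2X/6-31G(d)//B3LYP-D3(BJ)/def2-SVP in the gas phase. Next to it stands a barrier of 4.5 kcal/mol in electronic energy above the separated molecules at ωB97M-V/def2-TZVP//B3LYP-D3(BJ)/def2-SVP in the gas phase. The blind forecast of 16.0 kcal/mol for the barrier in electronic energy above the separated molecules at ωB97M-V/def2-TZVP//B3LYP-D3(BJ)/def2-SVP in the gas phase came out 11.5 kcal/mol too high. Across the whole step the calculation has a -26.3 kcal/mol reaction energy in electronic energy between the separate, relaxed molecules of the two sides at ωB97M-V/def2-TZVP//B3LYP-D3(BJ)/def2-SVP in the gas phase.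

What goes into the climb? The bill opens with 16.1 kcal/mol of electronic energy to distort partner A into its transition-state shape at B3LYP-D3(BJ)/def2-SVP in the gas phase. Next comes 3.3 kcal/mol of electronic energy to distort partner B into its transition-state shape at B3LYP-D3(BJ)/def2-SVP in the gas phase. Against these two stands an electronic interaction energy of -20.9 kcal/mol between the two distorted partners at the transition state at B3LYP-D3(BJ)/def2-SVP in the gas phase.

Now go to the saddle point and measure the two new bonds, one at a time. The optimised structure has O9-C1 at 2.21 Å at the transition state. The forecast of 2.35 Å for O9-C1 came out 0.14 Å too long, which counts as a hit. For the bond at the ketene carbon, the same structure has C4-O6 at 1.91 Å. The forecast of 1.75 Å for C4-O6 came out 0.16 Å too short. Where do the two bonds end up? The product has O9-C1 at 1.44 Å at the product end of the path and C4-O6 at 1.38 Å.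

Which frontier orbitals face each other across the smaller gap? The gap from the HOMO of partner A to the LUMO of partner B at B3LYP-D3(BJ)/def2-SVP, 5.0 eV, is smaller than the gap from the HOMO of partner B to the LUMO of partner A at B3LYP-D3(BJ)/def2-SVP, 5.6 eV. Before you ask about electrons and bonds, fix the terms: the bond orders are of Wiberg's kind, in the IAO basis and the charges are IAO charges, at B3LYP-D3(BJ)/def2-SVP. Which way does charge move between the partners? Partner B has given up 0.13 e of charge at the transition state, and partner A has taken up 0.13 e of charge at the transition state.

Last question for you: how far along the path does the saddle point lie? The structure there has a bond order of 0.15 for O9-C1 at the transition state and a bond order of 0.32 for C4-O6. O9-C1 has made 17% of its change in bond order, and C4-O6 has made 33% of its change in bond order. The two forming bonds have made 25% of their change in bond order on average. The blind forecast that the transition state would be central does not hold: this is an early transition state.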